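`C/[CH:2]=[CH:8]\N.[H]/N=[C:7](\C)[OH:1]`

A methyl group sits on C2 and an amino group on C8, the two ends of the double bond of the alkene, and C7 of the other molecule carries a methyl group, a hydroxyl group with oxygen O1, and a double bond to a nitrogen bearing one hydrogen: `C/[CH:2]=[CH:8]\N.[H]/N=[C:7](\C)[OH:1]>>[H]/N=[C:7](\C)[C@@H:8](N)[C@@H:2](C)[OH:1]`. The class of this step gathers steps that start from two molecules, drawn from a public data set and recomputed alike, in each of which, as here, a carbon-carbon bond forms, a carbon-oxygen bond forms, a carbon-oxygen bond breaks and a carbon-carbon double bond becomes a single bond. The class takes in which changing bonds share an atom and leaves out all else in a structure; in size the members go up to 10 non-hydrogen atoms. The alkene is an enamine and the other molecule an imidic acid, and C2 and C8 also carry one hydrogen each. Each end of the alkene receives a partner from the imidic acid: C7-C8 forms at C8 and O1-C2 forms at C2. C7-O1 breaks in the same step, and C8-C2 drops to a single bond. At the saddle point the reacting atoms C7, O1, C2 and C8 form a ring of four atoms. What is new in the product, `[H]/N=[C:7](\C)[C@@H:8](N)[C@@H:2](C)[OH:1]`, is a carbon chain running from C7 through C8 to C2: C2 now bears the hydroxyl group, C8 now bears C7 beside its amino group, and C2 and C8 are stereocentres as drawn. Both barriers are electronic energies in the gas phase, counted from the separated molecules, on geometries from B3LYP-D3(BJ)/def2-SVP. Between M06-2X/def2-TZVP and ωB97M-V/def2-TZVP this step's barrier moves by -3.1 kcal/mol: from 65.9 kcal/mol to 62.8 kcal/mol. The class's own record, 179 steps computed alike: a median move of -2.8 kcal/mol, eight of ten from -4.1 kcal/mol to -1.7 kcal/mol: this step lies inside that span. For a next step computed alike expect the barrier at ωB97M-V/def2-TZVP within 1.3 kcal/mol of its barrier at M06-2X/def2-TZVP plus the class's median: it held in eight of ten or more of these steps. With nothing added this step's barriers at M06-2X/def2-TZVP and at ωB97M-V/def2-TZVP lie 3.1 kcal/mol apart; with the median added the sum reads 63.1 kcal/mol and misses by 0.3 kcal/mol: within the allowance. This step is one of the 179 steps counted.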